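`C[C:4]#[N+:5][N-:2]c1ccccc1.CO[C:6]#[CH:8]`

Two bonds have to be made, C4-C6 and N2-C8, and none has to be broken outright. The whole change as drawn is `C[C:4]#[N+:5][N-:2]c1ccccc1.CO[C:6]#[CH:8]>>CO[c:6]1[c:4](C)[n:5][n:2](-c2ccccc2)[cH:8]1`. As drawn, from left to right, this step is a 1,3-dipolar cycloaddition of a nitrile imine to an alkyne.

Start with the nitrile imine `C[C:4]#[N+:5][N-:2]c1ccccc1`. C4 carries the methyl group and is drawn with a triple bond to N5, which holds the positive charge. N5 is joined to N2, which holds the negative charge and carries the phenyl group. The other partner is the alkyne `[CH:8]#[C:6]OC`: C6 carries the methoxy group, C8 carries its one hydrogen, and C6-C8 is drawn as a triple bond. Joining C4 to C6 and N2 to C8 closes a ring through N5.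

The ring in the product `CO[c:6]1[cH:8][n:2](-c2ccccc2)[n:5][c:4]1C` has five atoms, two of them neighbouring nitrogens. The methyl and methoxy groups stand on neighbouring ring carbons, and the phenyl group stands on a ring nitrogen. C4-N5 and C6-C8, triple bonds on the left, are ring bonds on the right. The methyl, methoxy and phenyl groups come through as they went in. This much can be read off the drawing. The heights and distances along the way have to come from the calculation.

Now to the path, walked from the reactant end. Bond orders are Wiberg bond orders in the IAO basis. Where does the transition state lie? The transition state comes at 18% of the stretch of the path in which the bonds change. Judged by how far the bond changes have come at the transition state, 15% on average (under 40% early, over 60% late), the transition state is early; the per cent of the stretch says where it lies on the way, which is another measure. Along the path the bonds change in one stage.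

Anyone planning this reaction wants the height of that point next. The setting, unless another is named: electronic energy, B3LYP-D3(BJ)/def2-SVP, the gas phase, with a barrier measured from the complex of the two partners. How high is the transition state? The calculation gives a 12.5 kcal/mol barrier above the complex of the two partners, in electronic energy at B3LYP-D3(BJ)/def2-SVP in the gas phase. Beside that barrier stands a 13.8 kcal/mol barrier above the complex of the two partners, in electronic energy at ωB97M-V/def2-TZVP//B3LYP-D3(BJ)/def2-SVP in the gas phase.

Once over the top, the atoms to watch are C4 and C6, and N2 and C8. What do C4-C6 and N2-C8 measure on the product side of the transition state? 48% of the way along the stretch of the path in which the bonds change, the electronic energy at B3LYP-D3(BJ)/def2-SVP in the gas phase lies 8.2 kcal/mol below the complex of the two partners; C4-C6 measures 1.75 Å (bond order 0.79), N2-C8 measures 2.29 Å (0.54).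

Stay with the same atoms: C4 and C6 on one side of the ring, N2 and C8 on the other. 98% of the way along that stretch, the energy lies at -74.8 kcal/mol; C4-C6 measures 1.45 Å (bond order 1.16), N2-C8 measures 1.49 Å (1.10). The path goes on beyond the point at 98% of that stretch: the energy there is still 27.9 kcal/mol above the minimum at the product end of the path. The calculation gives a reaction energy that comes to -102.7 kcal/mol between the minima at the two ends of the path, in electronic energy at B3LYP-D3(BJ)/def2-SVP in the gas phase.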